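`C[Si](C)(C)C[C:3](=[CH2:2])[CH2:4][S:1][C:9]#[N:5]>>C[Si](C)(C)C[C:3]([CH2:2][N:5]=[C:9]=[S:1])=[CH2:4]`

`COC(=O)C[C:3](=[CH2:2])[CH2:4][S:1][C:9]#[N:5]>>COC(=O)C[C:3]([CH2:2][N:5]=[C:9]=[S:1])=[CH2:4]`

Read from left to right, both reactions drawn here are of one class: each is a [3,3]-sigmatropic rearrangement of an allylic cyanate or thiocyanate to an isocyanate or isothiocyanate.

Same in both: an allylic thiocyanate skeleton, with S1 on the methylene carbon C4, C4 on C3, and C3 doubly bonded to the terminal methylene C2. S1 also carries the cyano group, C9 triple-bonded to N5. The drawn change is the same too: N5-C2 forms and S1-C4 breaks, in the same step. Rest of the bookkeeping: C3-C2 drops to a single bond, C4-C3 rises to a double bond, C9-S1 rises to a double bond, and N5-C9 drops to a double bond. The reacting atoms S1, C4, C3, C2, N5 and C9 form a ring of six atoms at the transition state. What differs is one group, on C3. In the (trimethylsilyl)methyl member, C3 carries a methylene bearing a trimethylsilyl group; in the (methoxycarbonyl)methyl member, it carries a methylene bearing a methyl ester. C3 itself neither gains nor loses a neighbour, and the group sits next to C2 and C4, the atoms where a bond forms and a bond breaks. Each product is an allylic isothiocyanate: N5 on C2, the chain N5, C9, S1 joined by two double bonds, the alkene now between C3 and C4, and the group still on C3.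

The numbers compared are barriers at B3LYP-D3(BJ)/def2-SVP in the gas phase; a gap is called only where it is larger than 1.0 kcal/mol; both kinds of energy rest on the geometries computed at B3LYP-D3(BJ)/def2-SVP, and the harmonic frequencies are computed there too; the two barriers have one kind of zero: the reactant at its lowest located minimum; a free energy here means 298.15 K and an ideal gas at 1 atm for every molecule.

The (trimethylsilyl)methyl member's barrier stands at 18.4 kcal/mol and the (methoxycarbonyl)methyl member's at 19.9 kcal/mol in electronic energy: the two lie 1.5 kcal/mol apart, and the (trimethylsilyl)methyl member has the lower barrier.

For the (trimethylsilyl)methyl member the barrier in free energy is 19.5 kcal/mol, for the (methoxycarbonyl)methyl member it is 21.7 kcal/mol, a gap of 2.2 kcal/mol with the (trimethylsilyl)methyl member as the lower.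

The change from electronic energy to free energy moves the (trimethylsilyl)methyl member's barrier by +1.1 kcal/mol and the (methoxycarbonyl)methyl member's by +1.8 kcal/mol; taken as the (methoxycarbonyl)methyl member's barrier less the (trimethylsilyl)methyl member's, the gap is +1.5 kcal/mol in electronic energy and +2.2 kcal/mol in free energy, a move of 0.7 kcal/mol.

For the 206 pairs counted in this class, which 148 reactions make up, a single barrier moves by a median of 0.6 kcal/mol, the gap of a pair by a median of 0.4 kcal/mol, signs left aside; eight of ten gaps keep within 1.1 kcal/mol; where the gap is called in electronic energy, in 141 pairs, the order holds in free energy in 125, turns in none and is too close to call in 16; the count holds this pair too.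

Where a further pair of the class comes in, the estimate of the gap in free energy is the gap in electronic energy, to within 1.1 kcal/mol in eight cases of ten; the barriers themselves move somewhat further: 0.6 kcal/mol in the median against 0.4 kcal/mol, less than twice as far; what is counted is how the change of the kind of energy carries through a pair, not the error of the harmonic treatment.

With 0.7 kcal/mol, the move of this pair's gap lies within the 1.1 kcal/mol that eight of ten keep; and the order stands: the lower barrier is the (trimethylsilyl)methyl member's in electronic energy and in free energy.

How often such an estimate holds was counted on some computed cases of the class; for further cases it may hold less often.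

On the same geometries the more reliable ωB97M-V/def2-TZVP gives electronic barriers of 28.1 kcal/mol for the (trimethylsilyl)methyl member and 28.7 kcal/mol for the (methoxycarbonyl)methyl member.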